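Two bonds have to be made in `CO/[CH:9]=[CH:8]/[CH:3]=[CH:5]/C.FC(F)C[CH:1]=[O:7]>>CO[C@@H:9]1[CH:8]=[CH:3][C@H:5](C)[O:7][C@H:1]1CC(F)F`: C9-C1 and C5-O7. C1-O7 drops to a single bond, C9-C8 drops to a single bond, C3-C5 drops to a single bond, and C8-C3 rises to a double bond. The methoxy group stands on C9, the methyl group on C5 and the difluoroethyl chain on C1. In the drawn product, C9, C8, C3, C5, O7 and C1 make up a ring of six atoms. As drawn, from left to right, this step is a hetero-Diels-Alder reaction of a diene with a heterodienophile.

The saddle point and the minima on both sides were optimised at B3LYP-D3(BJ)/def2-SVP in the gas phase. At the saddle point the reacting atoms form a ring of six atoms, and its shape is exo. Every other level in this discussion is a single point on those structures. Three questions are open. How high is the barrier at each level? What reaction energy belongs to each? And how far does each barrier lie from the number of the optimisation itself?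

Energies are given in electronic energy at B3LYP-D3(BJ)/def2-SVP in the gas phase and a barrier is counted from the separated molecules, unless something else is named. The optimisation itself yields a barrier that comes to 17.3 kcal/mol in electronic energy above the separated molecules at B3LYP-D3(BJ)/def2-SVP in the gas phase. The first single point, with the same basis set and another functional, gives a barrier that comes to 20.9 kcal/mol in electronic energy above the separated molecules at ωB97X-D/def2-SVP//B3LYP-D3(BJ)/def2-SVP in the gas phase. That functional with the other basis set brings a barrier that comes to 26.5 kcal/mol in electronic energy above the separated molecules at ωB97X-D/def2-TZVP//B3LYP-D3(BJ)/def2-SVP in the gas phase. Keeping this basis set, the next functional leads to a barrier that comes to 24.2 kcal/mol in electronic energy above the separated molecules at ωB97M-V/def2-TZVP//B3LYP-D3(BJ)/def2-SVP in the gas phase. The series closes with a barrier that comes to 22.3 kcal/mol in electronic energy above the separated molecules at M06-2X/6-311+G(d,p)//B3LYP-D3(BJ)/def2-SVP in the gas phase.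

Now the step as a whole, in the same sequence. The optimisation itself yields a reaction energy of -23.5 kcal/mol in electronic energy between the separate, relaxed molecules of the two sides at B3LYP-D3(BJ)/def2-SVP in the gas phase. The first single point gives a reaction energy of -28.8 kcal/mol in electronic energy between the separate, relaxed molecules of the two sides at ωB97X-D/def2-SVP//B3LYP-D3(BJ)/def2-SVP in the gas phase. The second brings a reaction energy of -22.0 kcal/mol in electronic energy between the separate, relaxed molecules of the two sides at ωB97X-D/def2-TZVP//B3LYP-D3(BJ)/def2-SVP in the gas phase. The third leads to a reaction energy of -25.1 kcal/mol in electronic energy between the separate, relaxed molecules of the two sides at ωB97M-V/def2-TZVP//B3LYP-D3(BJ)/def2-SVP in the gas phase. The fourth comes to a reaction energy of -26.4 kcal/mol in electronic energy between the separate, relaxed molecules of the two sides at M06-2X/6-311+G(d,p)//B3LYP-D3(BJ)/def2-SVP in the gas phase.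

That leaves the barriers set against the optimisation's own number, one single point at a time. For the first single point, from B3LYP-D3(BJ)/def2-SVP to ωB97X-D/def2-SVP//B3LYP-D3(BJ)/def2-SVP the barrier, counted from the separated molecules, rises by 3.6 kcal/mol; both barriers are in electronic energy in the gas phase. For the second, from B3LYP-D3(BJ)/def2-SVP to ωB97X-D/def2-TZVP//B3LYP-D3(BJ)/def2-SVP the barrier, counted from the separated molecules, rises by 9.2 kcal/mol; both barriers are in electronic energy in the gas phase. For the third, from B3LYP-D3(BJ)/def2-SVP to ωB97M-V/def2-TZVP//B3LYP-D3(BJ)/def2-SVP the barrier, counted from the separated molecules, rises by 6.9 kcal/mol; both barriers are in electronic energy in the gas phase. For the fourth, from B3LYP-D3(BJ)/def2-SVP to M06-2X/6-311+G(d,p)//B3LYP-D3(BJ)/def2-SVP the barrier, counted from the separated molecules, rises by 5.0 kcal/mol; both barriers are in electronic energy in the gas phase.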